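In `CO[B:7](OC)[CH2:9]/[CH:5]=[CH:1]/OC(F)(F)F>>CO[B:7](OC)[C@H:1](OC(F)(F)F)[CH:5]=[CH2:9]` the bond B7-C1 has to be made and the bond B7-C9 has to be broken. As drawn, from left to right, this step is a 1,3-borotropic shift of an allylboron compound.

The reactant, `CO[B:7]([CH2:9]/[CH:5]=[CH:1]/OC(F)(F)F)OC`, is a three-carbon chain with boron at one end and oxygen at the other. C9 is a methylene carbon; it carries B7 and is joined by a single bond to C5. C5 and C1 are the two carbons of the double bond, each with one hydrogen, and C9 and the oxygen on C1 stand trans across that double bond. The boron atom B7 is three-coordinate as drawn: it bears C9 and two methoxy groups, and no formal charge stands on any atom. C1 bears a trifluoromethoxy group, whose oxygen links it to the trifluoromethyl carbon. The unit that moves is the whole dimethoxyboryl group, which leaves C9 and arrives at C1, the carbon at the other end of the chain. The two methoxy groups stay on B7 and the trifluoromethoxy group stays on C1 throughout. Within the chain the bonds change as well: C9-C5 rises to a double bond and C5-C1 drops to a single bond. No atom enters or leaves, so reactant and product are isomers. The product, `[CH2:9]=[CH:5][C@@H:1](OC(F)(F)F)[B:7](OC)OC`, has a terminal vinyl group, with C9 now the methylene end of the new double bond to C5. C1 now bears B7, the trifluoromethoxy oxygen, one hydrogen and C5: four different substituents, so it is a stereocentre, drawn as a single configuration.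

Electronic energies in the gas phase, barriers from the reactant at its lowest located minimum; both levels on geometries from B3LYP-D3(BJ)/def2-SVP. This step's barrier reads 42.2 kcal/mol at M06-2X/def2-TZVP and 43.5 kcal/mol at ωB97M-V/def2-TZVP, a move by +1.3 kcal/mol. That move has a median of +1.5 kcal/mol in its class (131 steps computed alike) and runs from +1.2 kcal/mol to +1.8 kcal/mol in eight of ten: this step lies inside that span. Add the class's median to a barrier at M06-2X/def2-TZVP: in eight of ten or more of these steps the sum lay within 0.3 kcal/mol of the barrier at ωB97M-V/def2-TZVP; on a next step of the class allow for as much. This step's own sum, 43.7 kcal/mol, misses its barrier at ωB97M-V/def2-TZVP by 0.2 kcal/mol: within the allowance; taken as it is, the barrier at M06-2X/def2-TZVP misses that at ωB97M-V/def2-TZVP by 1.3 kcal/mol; this step is itself among the 131 steps counted.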